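`COC(=O)[C:8]#[N+:2][N-:1]C.C1COC([C:9]#[N:4])O1`

Five reacting atoms make the ring at the saddle point of this step: C8, N2, N1, C9 and N4. Drawn with labels, the step is `COC(=O)[C:8]#[N+:2][N-:1]C.C1COC([C:9]#[N:4])O1>>COC(=O)[c:8]1[n:2][n:1](C)[c:9](C2OCCO2)[n:4]1`. The step drawn here, read from left to right, is a 1,3-dipolar cycloaddition of a nitrile imine to a nitrile. Notes for myself, starting with the nitrile imine, `COC(=O)[C:8]#[N+:2][N-:1]C`. Its reacting atoms form a chain with N2 in the middle. C8 is triple-bonded to N2 and carries the methyl ester group. N2 has the formal plus charge, and N1 has the formal minus charge and a methyl group. The nitrile is `C1COC([C:9]#[N:4])O1`, with the triple bond between C9 and N4. C9 is attached to a saturated ring of two oxygens and three carbons, at the ring carbon that stands between the two oxygens. Two bonds form, and they join the ends of the chain to the ends of the nitrile: C8-N4 forms and N1-C9 forms. Mind the pairing here: the carbon with the ester group takes the nitrile nitrogen, and the nitrogen with the methyl group takes the nitrile carbon. C8-N2 goes from triple in the reactant to double in a Kekulé drawing of the product, and N4-C9 goes from triple to double in that same drawing. The product is `COC(=O)[c:8]1[n:4][c:9](C2OCCO2)[n:1](C)[n:2]1`, a triazole ring with no formal charges, its C8 between N2 and N4, its C9 between N1 and N4. Both barriers count from the separated molecules, at B3LYP-D3(BJ)/def2-SVP, with geometries and harmonic frequencies of that level, as ideal gases at 298.15 K and 1 atm each; in this class two molecules meet at the saddle point. A Gibbs free energy of activation adds to the electronic barrier the changes in zero-point energy, thermal enthalpy and, times minus the temperature, entropy. +13.2 kcal/mol: that is the correction of this step, whose barrier is 2.5 kcal/mol in electronic energy and 15.7 kcal/mol in free energy. The entropy term alone comes to +12.8 kcal/mol: at the saddle point two molecules move as one unit, and free motion has turned into vibration. 39 steps of the class are counted: their median correction is +13.2 kcal/mol, and four of five run from +12.2 kcal/mol to +14.0 kcal/mol; this step's correction lies inside that range. On a further step of the class add 13.2 kcal/mol to the electronic barrier and keep a margin of 1.0 kcal/mol: that held in at least four of five counted steps. For this step the sum is 15.7 kcal/mol, the computed barrier 15.7 kcal/mol: a gap of 0.0 kcal/mol, inside the margin.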